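`C=C/[CH:1]=[N+:3](\C)[CH2-:5].C[C:4]#[C:7]C(F)(F)F>>C=C[C@H:1]1[N:3](C)[CH2:5][C:4](C)=[C:7]1C(F)(F)F`

`C=C/[CH:1]=[N+:3](\C)[CH2-:5].C[C:4]#[C:7]CO>>C=C[C@@H:1]1[N:3](C)[CH2:5][C:4](C)=[C:7]1CO`

One class holds both reactions shown: taken from left to right as drawn, either one is a 1,3-dipolar cycloaddition of an azomethine ylide to an alkyne.

The trifluoromethyl member and the hydroxymethyl member differ in a single group, the substituent on C7: a trifluoromethyl group in the one, a hydroxymethyl group in the other. The left-hand side of each reaction holds two separate molecules. One, common to both members, is the azomethine ylide, in which a vinyl group stands on C1, a methyl group on N3, C1 is double-bonded to N3, and N3, with its positive formal charge, is joined to the methylene end C5, with its negative one. The other is an alkyne with a methyl group on C4. The right-hand side of each holds one molecule, a five-membered ring of C1, N3, C5, C4 and C7. This ring has two bonds that the left-hand side lacks, C1-C7 and C5-C4. The double bond C1-N3 drops to a single bond, the triple bond C7-C4 drops to a double bond, and the formal charges on N3 and C5 are gone. On both sides the varied group is bonded directly to C7, an atom whose bonds change; on the right-hand side C7 is the ring carbon that carries the new bond to C1.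

Lower means more negative or less positive, and a lower member is named only where the two differ by more than 1.0 kcal/mol; the structures of reactants and products were optimised once, at B3LYP-D3(BJ)/def2-SVP, and their harmonic frequencies come from that level too; the reaction energies compared come from the single level B3LYP-D3(BJ)/def2-SVP, for the gas phase; for both members the reaction energy is taken between the separate, relaxed molecules of the two sides, right-hand side less left-hand side; a molecule's zero-point-corrected energy takes in, beside the electronic energy, the energy that its harmonic vibrations keep at absolute zero. In electronic energy, -81.4 kcal/mol is computed as the reaction energy of the trifluoromethyl member, -78.1 kcal/mol as that of the hydroxymethyl member: the trifluoromethyl member is lower in reaction energy by 3.3 kcal/mol. Taken in the zero-point-corrected energy, the reaction energy is -76.9 kcal/mol in the trifluoromethyl member's case and -73.3 kcal/mol in the hydroxymethyl member's: the trifluoromethyl member is lower in reaction energy by 3.6 kcal/mol. Run the hydroxymethyl member's reaction forwards and the trifluoromethyl member's backwards, on paper: the energy of that exchange is the hydroxymethyl member's reaction energy less the trifluoromethyl member's. The shifts from electronic energy to the zero-point-corrected energy are +4.5 kcal/mol (the trifluoromethyl member) and +4.8 kcal/mol (the hydroxymethyl member): the difference goes from +3.3 kcal/mol to +3.6 kcal/mol, a change of 0.3 kcal/mol. For 876 counted pairs from 582 reactions of the class, a pair's difference changes by a median of 0.3 kcal/mol, against 4.7 kcal/mol for a reaction energy alone, both as sizes; in eight pairs out of ten the change is 0.7 kcal/mol or less; 763 pairs can be ranked in electronic energy, and in the zero-point-corrected energy the ranking is unchanged in 748, reversed in none and lost, as too close, in 15; the pairs counted for the class include this pair. Given a further pair from this class, the difference in the zero-point-corrected energy can be put equal to the one in electronic energy, a rule that is off by 0.7 kcal/mol or less eight times out of ten; the ranking is kept in 748 of 763 ranked pairs; for a single reaction energy the median shift is 4.7 kcal/mol: at least twice a difference's 0.3 kcal/mol; the counts compare one setting with the other and give no verdict on the harmonic treatment. Carried over unchanged, this pair's difference would be off by 0.3 kcal/mol, within the 0.7 kcal/mol allowed; and the trifluoromethyl member keeps the lower reaction energy from electronic energy to the zero-point-corrected energy.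

How often such an estimate holds was counted on some computed cases of the class; for further cases it may hold less often.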